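How high is the barrier for this step? I turn to the drawing.

`[Au+:8]<-1(<-[P:3](c2ccccc2)(c2ccccc2)c2ccccc2)<-[CH:5]#[C:2]1C[NH:6][C:4](=[O:7])[C@@H]([O:1]c1c(C)cc(cc1C)Cl)Cc1ccccc1>>[Au:8](/[CH:5]=[C:2]1\C[NH+:6]=[C:4]([C@H](Cc2ccccc2)[O:1]c2c(C)cc(Cl)cc2C)[O:7]1)<-[P:3](c1ccccc1)(c1ccccc1)c1ccccc1`

What happens here is the closure of a five-membered ring by an amide oxygen on a gold-bound alkyne. I start with the metal. Au8 sits side-on on the alkyne carbons C5 and C2. At the start Au8 carries triphenylphosphine. C5 carries a hydrogen. C2 carries a methylene group, and that group leads to the amide nitrogen, which holds H6. The amide carbon C4 holds O7. Next to C4 stands a carbon with a benzyl group and O1, and O1 leads on to an aryl ring with chlorine and methyl groups. As the drawing has it, C2-O7 forms while Au8-C2 breaks. In the end drawing, Au8 sits on C5, and the new ring holds C2, O7, C4, the nitrogen and the methylene carbon.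

Both energies and geometries were obtained with the neural network potential OrbMol v2. The system is a singly charged cation, taken without a counterion.

I have questions. How far apart are C2 and O7 at the saddle? How far has Au8 moved from C2 by then? Does Au8 shift onto C5? Does H6 stay by O1?

I take the atoms in turn. At the transition state C2-O7 is 2.16 Å, in the second minimum 1.47 Å. Au8-C2 moves from 2.32 Å in the first minimum to 2.68 Å in the transition state and to 3.00 Å in the second minimum. Au8-C5 is 2.25 Å in the first minimum, 2.12 Å at the transition state and 2.06 Å in the second minimum. The angle Au8-C5-C2 passes from 78° through 102° in the transition structure to 124°. In the first minimum C5-C2 is 1.22 Å, at the saddle point 1.24 Å, in the second minimum 1.31 Å. In the first minimum O7-C4 is 1.23 Å, at the saddle point 1.23 Å, in the second minimum 1.29 Å. The contact H6···O1 is 2.1 Å in the first minimum, 2.1 Å at the transition state and 2.2 Å in the second minimum.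

Now I want the energies. OrbMol v2 aims to copy ωB97M-V/def2-TZVPD, and a small network taught at this level on similar steps corrected the electronic energies. The electronic energies hold no zero-point energy. Gas-phase electronic energy is meant, counted from the first minimum. I read a 16.2 kcal/mol barrier for this closure. The barrier rests on one initial conformer. The end lies 1.2 kcal/mol above the start. That settles my opening question. The remaining steps of the cycle were not calculated.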